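Start with the drawing, since the groups can be read straight off it: `O=c1o[cH:6][cH:5][cH:7][c:2]1Cl.CS[C:3]#[CH:1]>>CS[C:3]1=[CH:1][C@@H:6]2OC(=O)[C@@:2]1(Cl)[CH:7]=[CH:5]2`. The ring partner `O=c1o[cH:6][cH:5][cH:7][c:2]1Cl` carries its chloro group on C2, next to the ring carbonyl, and the alkyne `[CH:1]#[C:3]SC` carries its methylthio group on C3. The second member, `O=c1o[cH:6][cH:5][cH:7][c:2]1C(F)(F)F`, has a trifluoromethyl group on C2 in place of the chloro group, and the alkyne stays as it is. The group that varies therefore stands on an atom that gains a bond. Two bonds form, C2-C3 and C6-C1. In the ring partner, C2-C7 and C5-C6 each drop to a single bond and C7-C5 rises to a double bond, while C3-C1 ends as a double bond in the product. The ring oxygen and the carbonyl carbon end up as a bridge between C2 and C6.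

The forecaster reasoned that the methylthio group would make the alkyne the electron-rich partner, with the ring supplying the low-lying empty orbital. The forecaster argued that a group pulling electron density out of the ring at C2 should lower that orbital and strengthen the contact in the transition state. The forecaster judged that the trifluoromethyl group should pull harder, while the chloro group should give part of its pull back through its lone pairs. The forecaster concluded that the trifluoromethyl member would have the lower barrier by a definite margin.

The level is ωB97M-V/def2-TZVP//B3LYP-D3(BJ)/def2-SVP in the gas phase and the energies are given in electronic energy, unless something else is named; a barrier is counted from the separated molecules. The blind forecast that the trifluoromethyl member would have the lower barrier does not hold: the barrier in electronic energy above the separated molecules at ωB97M-V/def2-TZVP//B3LYP-D3(BJ)/def2-SVP in the gas phase for the chloro member, 21.0 kcal/mol, is lower than that for the trifluoromethyl member, 23.2 kcal/mol. On the size of the gap, the blind forecast of 1.5 kcal/mol for the gap by which the trifluoromethyl member would lie below the other, both barriers taken in electronic energy above the separated molecules at ωB97M-V/def2-TZVP//B3LYP-D3(BJ)/def2-SVP in the gas phase, came out 3.7 kcal/mol too large. With the group on C2 exchanged, the barrier in electronic energy above the separated molecules at ωB97M-V/def2-TZVP//B3LYP-D3(BJ)/def2-SVP in the gas phase of the trifluoromethyl member lies 2.2 kcal/mol above that of the chloro member.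

Now to the two transition states, one new bond at a time. The bond orders are of Wiberg's kind, in the IAO basis, at B3LYP-D3(BJ)/def2-SVP. The next bond to ask about is C2-C3, on the carbon that carries the group. The two members are about the same in the mean share of their change in bond order that the two forming bonds have made and the share of its change in bond order that C2-C3 has made, all at the transition state. C6-C1 is the other new bond, at the end of the ring partner away from the group. The share of its change in bond order that C6-C1 has made at the transition state of the chloro member, 48%, is smaller than that at the transition state of the trifluoromethyl member, 55%. Within each member, at the transition state of the chloro member, C6-C1 is further along than C2-C3, and at the transition state of the trifluoromethyl member, C6-C1 is further along than C2-C3.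

How evenly do the two bonds form? The synchronicity at the transition state of the trifluoromethyl member, 0.38, is smaller than that at the transition state of the chloro member, 0.49. As for the place on the path, the transition state is early in both members.

The step ends at `CSC1=C[C@H]2C=C[C@]1(Cl)C(=O)O2` for the chloro member and at `CSC1=C[C@@H]2C=C[C@@]1(C(F)(F)F)C(=O)O2` for the trifluoromethyl member. The reaction energy in electronic energy between the separate, relaxed molecules of the two sides at ωB97M-V/def2-TZVP//B3LYP-D3(BJ)/def2-SVP in the gas phase for the chloro member, -37.4 kcal/mol, and that for the trifluoromethyl member, -37.3 kcal/mol, are about the same.

The geometries come with barriers of their own: the barrier in electronic energy above the separated molecules at B3LYP-D3(BJ)/def2-SVP in the gas phase for the chloro member, 13.3 kcal/mol, is lower than that for the trifluoromethyl member, 14.7 kcal/mol.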